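What do the drawn structures alone allow one to say? The first partner, `O[C:9]1([OH:8])CC[CH2:3]1`, is a four-membered carbon ring. Its ring carbon C9 carries two hydroxyl groups, one of them made of O8 and H8, and C3 is a ring methylene group directly joined to C9. The second partner, `N=[C:1]=[NH:2]`, is a chain of three heavy atoms: the carbon C1 sits between two nitrogens, doubly bonded to each as drawn, and N2 bears one hydrogen. The product is `[H]/N=[C:1](/[NH2:2])[CH2:3]CC[C:9](O)=[O:8]`, an open chain with a carboxylic acid group at C9 and an amidine group at C1.

Comparing the two sides fixes what has to happen. C3-C9 breaks, so the small ring opens. C3-C1 forms, which ties the freed methylene end to the central carbon of the second partner. O8-H8 breaks and N2-H8 forms, so H8 passes from oxygen to nitrogen. C9-O8 rises to a double bond, and C1-N2 drops to a single bond. The reacting atoms C1, N2, H8, O8, C9 and C3 form a ring of six atoms at the transition state.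

That much is bookkeeping, and it leaves the real questions open. How high is the barrier? Where on the path does the transition state lie? Does H8 leave O8 and reach N2 in one motion? How far is each bond at a given point of the path?

None of this can be asked until the terms are fixed. On the bonds: by bond order is meant the Wiberg bond order in the IAO basis, by charge the IAO charge. On the energies: energies are given in electronic energy at B3LYP-D3(BJ)/def2-SVP in the gas phase, unless something else is named, and a barrier is counted from the complex of the two partners.

The height comes next. The path's own summit amounts to a 57.0 kcal/mol barrier in electronic energy above the complex of the two partners at B3LYP-D3(BJ)/def2-SVP in the gas phase. Does a second functional keep that figure? The single-point energy on the same geometry yields a 67.6 kcal/mol barrier in electronic energy above the complex of the two partners at ωB97M-V/def2-TZVP//B3LYP-D3(BJ)/def2-SVP in the gas phase.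

Where is this summit? In the calculation, the transition state comes at 45% of the stretch of the path in which the bonds change.

Now to the molecule just past that place. The things to check are the position of H8 between O8 and N2, and the two distances from C3 to its old and new carbon neighbours. The computed path shows that 51% into the stretch of the path in which the bonds change, the electronic energy at B3LYP-D3(BJ)/def2-SVP in the gas phase stands at 55.1 kcal/mol above the complex of the two partners; C3-C1 is 2.38 Å long (bond order 0.37), N2-H8 is 1.42 Å long (0.38), C3-C9 is 2.40 Å long (0.21), O8-H8 is 1.14 Å long (0.49).

The hydrogen deserves its own question, since two of the four bonds share it. Is there a stretch in which H8 belongs to neither atom or to both? On this the finding is that along the path O8-H8 and N2-H8 change together.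

What remains is the product end. What must be known there is whether C3-C1 has reached the length of an ordinary single bond, whether anything is left between C3 and C9, and where the energy stands relative to the start. Close to the end of the changes, 98% into the stretch of the path in which the bonds change, the electronic energy at B3LYP-D3(BJ)/def2-SVP in the gas phase stands at 31.1 kcal/mol below the complex of the two partners; C3-C1 is 1.73 Å long (bond order 0.91), N2-H8 is 1.01 Å long (0.83), C3-C9 is 2.75 Å long (0.00), O8-H8 is 1.72 Å long (0.08).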